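In `CC(C)(F)[C:5]#[CH:8].C[BH:7]C>>CC(C)(F)/[CH:5]=[CH:8]/[B:7](C)C`, the alkyne end C8 carries one hydrogen, and its neighbour C5 carries a carbon that bears fluorine and two methyl groups; B7 carries two methyl groups and H7. The step drawn here, read from left to right, is a hydroboration of an alkyne by a free monomeric borane, boron and hydrogen adding to one side over four centres. The left side consists of two molecules, the fluorinated alkyne `[CH:8]#[C:5]C(C)(C)F` and dimethylborane `C[BH:7]C`, and the right side of one, `C[B:7](C)/[CH:8]=[CH:5]/C(C)(C)F`, in which a dimethylboryl group and the fluorine-bearing carbon occupy opposite ends of a carbon-carbon double bond. On the product side, C8-B7 and C5-H7 are new bonds, and B7-H7 is gone: H7 passes from B7 to C5. C8-C5 is drawn triple in the alkyne and double in the product. As drawn, B7 and the fluorine-bearing carbon stand trans across C8-C5, and C5 and C8 each carry one hydrogen. Electronic energies in the gas phase are used throughout; by reaction energy is meant the difference between the separate, relaxed molecules of the two sides; the geometries come from B3LYP-D3(BJ)/def2-SVP and stay the same at both levels. This step's reaction energy is -51.9 kcal/mol at M06-2X/def2-TZVP and -53.5 kcal/mol at ωB97M-V/def2-TZVP; that is a shift of -1.6 kcal/mol. In this class, with 104 steps counted, shifts run from -2.3 kcal/mol to -1.4 kcal/mol in eight cases of ten, with a median of -1.9 kcal/mol; among those counted, this step lies inside that span. On a further step of the class, its reaction energy at M06-2X/def2-TZVP less 1.9 kcal/mol stands for the one at ωB97M-V/def2-TZVP, allowing 0.5 kcal/mol (how far the span above reaches from its median); the margin is on the shift between the two levels alone, not on how accurate either level is. This step by the rule: -51.9 kcal/mol less 1.9 kcal/mol comes to -53.8 kcal/mol; at ωB97M-V/def2-TZVP the calculation gives -53.5 kcal/mol; 0.3 kcal/mol apart, inside the margin.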